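`C1C[CH:7]([C:5]#[N:6])C1`

Let me start with the ring in which the bonds change. At the saddle point the reacting atoms C5, N6 and C7 form a ring of three atoms. I read the rest off the drawn structures.

The reactant is `C1C[CH:7]([C:5]#[N:6])C1`. A cyclobutane ring carries a cyano group. C7 is the ring carbon that bears it. C5 is bonded to C7 and triply bonded to N6.

The product is `C1C[CH:7]([N+:6]#[C-:5])C1`. Now N6 is bonded to C7. N6 has a formal positive charge and C5 a formal negative one. The triple bond between C5 and N6 is drawn on both sides. The cyclobutane ring is the same on both sides.

So two bonds change. N6-C7 forms. C5-C7 breaks. That is the whole step: `C1C[CH:7]([C:5]#[N:6])C1>>C1C[CH:7]([N+:6]#[C-:5])C1`.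

Now I need energies, and a convention to read them in. I fix it once: what follows is electronic energy at B3LYP-D3(BJ)/def2-SVP in the gas phase wherever nothing else is named, with each barrier counted from the minimum at the reactant end of the path.

How high is the climb to that three-membered ring? For the geometry's own level the calculation gives a barrier of 63.8 kcal/mol in electronic energy above the minimum at the reactant end of the path at B3LYP-D3(BJ)/def2-SVP in the gas phase. Where does the isocyano end lie against the cyano end? The same calculation gives a reaction energy of 18.8 kcal/mol in electronic energy between the minima at the two ends of the path at B3LYP-D3(BJ)/def2-SVP in the gas phase.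

The saddle point and both minima stay as optimised there. Every other level is a single point on those geometries. How much do the numbers move when the functional changes?

I take one functional after another. The next calculation gives a barrier of 59.1 kcal/mol in electronic energy above the minimum at the reactant end of the path at M06-2X/def2-TZVP//B3LYP-D3(BJ)/def2-SVP in the gas phase. As a shift, going from B3LYP-D3(BJ)/def2-SVP to M06-2X/def2-TZVP//B3LYP-D3(BJ)/def2-SVP, in electronic energy in the gas phase, lowers the barrier, counted from the minimum at the reactant end of the path, by 4.7 kcal/mol. Across the step it gives a reaction energy of 18.8 kcal/mol in electronic energy between the minima at the two ends of the path at M06-2X/def2-TZVP//B3LYP-D3(BJ)/def2-SVP in the gas phase.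

One functional is left. For the climb the calculation gives a barrier of 58.4 kcal/mol in electronic energy above the minimum at the reactant end of the path at ωB97M-V/def2-TZVP//B3LYP-D3(BJ)/def2-SVP in the gas phase. Between the ends it gives a reaction energy of 19.1 kcal/mol in electronic energy between the minima at the two ends of the path at ωB97M-V/def2-TZVP//B3LYP-D3(BJ)/def2-SVP in the gas phase. As for the shift, going from B3LYP-D3(BJ)/def2-SVP to ωB97M-V/def2-TZVP//B3LYP-D3(BJ)/def2-SVP, in electronic energy in the gas phase, lowers the barrier, counted from the minimum at the reactant end of the path, by 5.4 kcal/mol.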